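The forecaster thought at once of a four-membered ring being closed from two double bonds. The drawn structures show that much: `O[CH:9]=[O:3].C/[N:6]=[N:8]/N>>C[N:6]1[N:8](N)[O:3][CH:9]1O`. The carbonyl group of one molecule lies across the nitrogen-nitrogen double bond of the other. N6-C9 forms and N8-O3 forms. C9-O3 drops to a single bond, and N8-N6 drops to a single bond. The product `C[N:6]1[CH:9](O)[O:3][N:8]1N` is a ring of four atoms: two nitrogens, one oxygen and one carbon. C9 carries a hydroxyl group, N6 a methyl group and N8 an amino group.

The forecaster reasoned that such an addition of two double bonds is electronically disfavoured, so that the saddle point should be lopsided. It reasoned that C9 would be the site open to attack, since it is the carbonyl carbon. The amino group on N8 was thought to push electrons through the double bond onto N6. The forecaster concluded that N6 would attack C9, so that this contact should already be fairly short while the one between N8 and O3 should still be long. The forecaster judged the product to be a poor bargain, with a weak nitrogen-oxygen bond and neighbouring lone pairs on nitrogen. It reasoned that the reaction would cost energy or gain none, so that the transition state should be late. The loss of the carbonyl double bond and the price of closing the ring should, the forecaster argued, make the climb a high one.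

Now to what the calculation finds, and names come before anything else: partner A is `[O:3]=[CH:9]O`, which bears O3 and C9, and partner B is `C/[N:6]=[N:8]/N`, which bears N6 and N8. The reacting atoms form a ring of four atoms at the saddle point, and the geometry there is the place to start. The optimised structure has N6-C9 at 1.57 Å at the transition state. The forecast of 1.80 Å for N6-C9 came out 0.23 Å too long. At the other corner of the ring, the computed structure shows N8-O3 at 2.07 Å. On this second distance, the forecast of 2.00 Å for N8-O3 came out 0.07 Å too short, which counts as a hit. For scale, the finished ring has N6-C9 at 1.47 Å at the product end of the path and N8-O3 at 1.55 Å.

Distances tell only part of how far the bonding has come, and bond orders tell the rest. A word on definitions: the charges are IAO charges and the bond orders are of Wiberg's kind, in the IAO basis, at B3LYP-D3(BJ)/def2-SVP. By that count, N6-C9 has made 81% of its change in bond order at the transition state, while N8-O3 has made 39% of its change in bond order. Over both, the two forming bonds have made 60% of their change in bond order on average. As to where the saddle point lies on the path, the blind forecast that the transition state would be late does not hold: the saddle point is central.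

What remains is the cost of getting there. The convention is this: energies are given in electronic energy at M06-2X/def2-TZVP//B3LYP-D3(BJ)/def2-SVP in the gas phase, unless something else is named, and a barrier is counted from the complex of the two partners. The ring itself is expensive, with a reaction energy of 50.8 kcal/mol in electronic energy between the minima at the two ends of the path at M06-2X/def2-TZVP//B3LYP-D3(BJ)/def2-SVP in the gas phase. Splitting the climb into its parts shows where the price is paid: the 35.4 kcal/mol of electronic energy to distort partner A, the 16.2 kcal/mol of electronic energy to distort partner B and the electronic interaction energy of 8.0 kcal/mol between them add up to the barrier of 59.6 kcal/mol in electronic energy above the separated molecules at B3LYP-D3(BJ)/def2-SVP in the gas phase. Between the two molecules, the electronic distortion energy of partner B at B3LYP-D3(BJ)/def2-SVP in the gas phase, 16.2 kcal/mol, is smaller than that of partner A, 35.4 kcal/mol. The climb from the complex comes out as a barrier of 69.1 kcal/mol in electronic energy above the complex of the two partners at M06-2X/def2-TZVP//B3LYP-D3(BJ)/def2-SVP in the gas phase. The blind forecast of 38.0 kcal/mol for the barrier in electronic energy above the complex of the two partners at M06-2X/def2-TZVP//B3LYP-D3(BJ)/def2-SVP in the gas phase came out 31.1 kcal/mol too low.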